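Look at what sits on and beside the reacting atoms in `c12n(-c3cccc(CO)c3)cnc2cnc[n:1]1.C[CH2:6][Br:7]>>c1nc[n+:1](c2c1ncn2-c1cc(CO)ccc1)[CH2:6]C.[Br-:7]`. N1 is a ring nitrogen carrying no substituent. On one side it has a ring carbon bearing one hydrogen. On the other side it has a ring-fusion carbon, and that carbon also holds the ring nitrogen that bears the benzene ring with its hydroxymethyl group. C6 in the bromoethane carries a methyl group, two hydrogens and Br7. N1-C6 forms and C6-Br7 breaks. In the product N1 carries a positive charge and bromide stands as a separate anion. As drawn, the step is an SN2 attack on an alkyl halide by the ring nitrogen of a pyridine-type ring. I want one figure for this step: what is the barrier? And how much does that figure depend on the kind of energy quoted and on where the count begins?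

For the numbers, the zero is the separated molecules, in gas-phase electronic energy, where nothing else is named. Behind both geometries and energies stands OrbMol v2 (a neural network potential). The calculation gives this step a 24.2 kcal/mol barrier, in electronic energy, above the separated molecules. The path was traced from one initial conformer.

Next comes free energy, with one choice inside it for the soft vibrations. In that choice each vibration counts as lying between a plain oscillator and a free rotor, and the softer the vibration, the closer to the rotor. With that treatment this step carries a 37.9 kcal/mol barrier, in free energy (1 atm, 298 K, low modes after Grimme), above the separate molecules. Free energy in place of electronic energy lifts the barrier counted from the separated molecules by 13.7 kcal/mol.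

Where else can the count begin, and how far off is that zero? Back in electronic energy, from the two partners' complex the electronic barrier is 7.7 kcal/mol higher than from the separate molecules. The same saddle point then shows a 31.9 kcal/mol barrier, in electronic energy, above the complex of the two partners. Its partner figure is a 32.5 kcal/mol barrier, in free energy, above the partners' complex. The potential was fitted to ωB97M-V with def2-TZVPD.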